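For the step `[H]/N=[C:9](\N)[CH2:6][C@@H:8](O)[CH:7]=O>>O[CH:8]=[CH2:6].[H]/N=[C:9](\N)[CH:7]=O`, how high is the barrier, and which of C9-C7 and C8-C7 is further along at the transition state? Give the answer in the following convention. The RGD1 data set reports no path followed from this saddle point at a DFT level; it assigned the saddle point to this reaction with a trained classifier. The saddle point and the energies are the set's: electronic energies at B3LYP-D3/TZVP in the gas phase, each side as the set optimised it, each molecule on its own. Ours, at B3LYP-D3(BJ)/def2-SVP on the set's geometries, are the bond orders (Wiberg, IAO basis) and the IAO charges.

Solution. In the reactant, the methylene carbon C6 links the amidine carbon C9 to the carbinol carbon C8, and C8 carries the aldehyde carbon C7. In the products, C9 is bonded directly to C7, while C6 and C8 remain as the two carbons of an enol. So C9-C7 forms, C8-C7 breaks and C6-C9 breaks, and C8-C6 rises to a double bond. At the saddle point the four reacting carbons form a ring of four atoms.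

How far has each of the three forming and breaking bonds come in that ring? On the new bond, C9-C7 stands at 52% of its change in bond order at the transition state. For the two breaking bonds, C8-C7 stands at 29% of its change in bond order, and C6-C9 stands at 70% of its change in bond order. The comparison asked for is then direct: at the transition state, C8-C7 is less advanced than C9-C7.

What do the distances look like there? The optimised saddle point has 1.89 Å for C9-C7 and 1.68 Å for C8-C7 and 2.17 Å for C6-C9 at the transition state.

How high is the climb? The calculation gives a barrier of 78.3 kcal/mol above the reactant. Where do the two products stand? The computed balance is a reaction energy of 21.2 kcal/mol. For the back reaction there is a reverse barrier above the separate products that comes to 57.1 kcal/mol.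

In short: a barrier of 78.3 kcal/mol above the reactant at B3LYP-D3/TZVP; C9-C7 further along than C8-C7 at the transition state.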